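`Cl[C:1]#[N+:4][O-:9].O=C1C=C(F)C(=O)[CH:8]=[CH:7]1`

Two bonds have to be made, C1-C8 and O9-C7; C8-C7 drops to a single bond, C1-N4, drawn as a triple bond in the starting material, stands as a double bond in the product, and no bond breaks. The whole change is drawn as `Cl[C:1]#[N+:4][O-:9].O=C1C=C(F)C(=O)[CH:8]=[CH:7]1>>O=C1C=C(F)C(=O)[C@@H:8]2[C:1](Cl)=[N:4][O:9][C@H:7]12`.

One of the two molecules is `Cl[C:1]#[N+:4][O-:9]`, an open chain of four heavy atoms. Chlorine sits on C1, C1 is joined to N4, and N4 is joined to O9; N4 carries a formal positive charge and O9 a formal negative charge. Both ends of the new connections in this molecule are therefore C1, the chlorine-bearing carbon, and O9, the terminal oxygen.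

The other molecule is `O=C1C=C(F)C(=O)[CH:8]=[CH:7]1`, a fluorobenzoquinone: a six-membered carbon ring with two carbonyl groups opposite each other and two ring double bonds. C8 and C7 are the two carbons of one of those double bonds, and each bears one hydrogen. Each also stands next to a carbonyl carbon. The carbonyl carbon beside C8 is bonded on its other side to the fluorine-bearing carbon, whereas the one beside C7 is bonded on its other side to a ring carbon bearing hydrogen. The fluorine therefore sits on the second ring double bond, outside the group of reacting atoms.

The product is `O=C1C=C(F)C(=O)[C@@H:8]2[C:1](Cl)=[N:4][O:9][C@H:7]12`. Its new five-membered ring runs through C1, N4, O9, C7 and C8, and it shares C7 and C8 with the original six-membered ring. Chlorine stays on C1, which is now a ring carbon, and O9 links N4 to C7. The formal charges of the chain are gone from the drawn product. C7 and C8 each keep their hydrogen and are drawn as stereocentres. Both carbonyl groups remain in the six-membered ring, and the fluorine remains on its carbon of the surviving ring double bond.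

54 reactions that we have computed ourselves make up a card of this reaction's class: each, as drawn, a 1,3-dipolar cycloaddition of a nitrile oxide to an alkene, each with a path that joins its two ends; all of them pair a nitrile oxide with a doubly activated cyclic alkene. The level is ωB97M-V/def2-TZVP//B3LYP-D3(BJ)/def2-SVP in the gas phase, the energies are electronic, and a barrier counts from the separated molecules. Eight of ten barriers of the card lie between 5.1 kcal/mol and 12.6 kcal/mol; the median is 7.4 kcal/mol. The card's test on itself: each member is left out in turn and given the median of the others; the mean absolute error is 2.3 kcal/mol, and 56% of the estimates lie within two kcal/mol. Left out in its turn, this reaction is given 7.5 kcal/mol. Calculated, the barrier is 6.2 kcal/mol. Among the card's barriers this one lies inside the span that holds eight of ten. The estimate came out 1.3 kcal/mol too high, a miss smaller than the card's mean error of 2.3 kcal/mol. At the saddle point, C1-C8: between 2.11 Å and 2.24 Å in eight of ten of the card's reactions, 2.16 Å by the card's estimate, 2.24 Å in the calculation; O9-C7: between 2.20 Å and 2.38 Å in eight of ten of the card's reactions, 2.29 Å by the card's estimate, 2.31 Å in the calculation. The saddle point is early, judged by how far the bond changes have come.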